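`[Pd:6](<-[C:2]1N(c2c(C)cccc2C)C=CN1c1c(cccc1C)C)([C@@H:3]([CH2:5]c1cc(C(=O)n2c3ncccc3c(c2)Br)cc(Cl)c1O)C(OC)=O)[Br:1]`

The groups beside Pd6 come first, and we put the whole step up on the board: `[Pd:6](<-[C:2]1N(c2c(C)cccc2C)C=CN1c1c(cccc1C)C)([C@@H:3]([CH2:5]c1cc(C(=O)n2c3ncccc3c(c2)Br)cc(Cl)c1O)C(OC)=O)[Br:1]>>[PdH:6]<-1([Br:1])(<-[C:2]2N(c3c(cccc3C)C)C=CN2c2c(C)cccc2C)<-[CH:5](=[CH:3]1C(OC)=O)c1cc(cc(c1O)Cl)C(=O)n1c2ncccc2c(c1)Br`

In the starting complex Pd6 carries a dixylyl imidazolylidene carbene and bromide. Pd6 also holds C3, which carries the methyl ester, and C3-C5 leads out to an aryl ring bearing a hydroxyl, a chlorine and an acyl group on the nitrogen of a fused heterocycle with a bromine on it. It is not drawn, but at the start H5 and C5 are already held by Pd6, an agostic contact. What happens here is the loss of a beta hydrogen from a palladium alkyl to the metal. In the drawing Pd6-H5 forms while C5-H5 breaks; C5 joins Pd6 as part of the bound alkene. Both energies and geometries come from OrbMol v2 (a neural network potential).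

The forecaster saw a note on the starting form, the drawing and the kind of step, and no number, and reasoned that the agostic contact had already paid for much of the distortion, leaving only a short slide of H5 from carbon onto the metal and thus a small barrier. It judged that C3 and the carbene C2, two strong donors facing each other across Pd6, weakened each other's bonds and loosened Pd6-C3, while the growing hydride sat comfortably opposite bromide, a weak donor. It counted the ester on C3 as making the alkene a good acceptor from the electron-rich metal, and the aryl ring on C5 as conjugating with the new double bond, with the benzylic C5-H5 bond relatively weak, and all of this helped the product. Any contact of the ortho hydroxyl with bromide, it reasoned, persisted on both sides and largely cancelled. Against these gains it set the xylyl groups crowding the alkene and the lost agostic contact, and it settled on a mildly uphill step. A slightly uphill step pointed to a fairly late saddle, with Pd6-H5 almost a finished hydride bond and C5-H5 well stretched.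

Now we turn to the calculation. OrbMol v2 was fitted to ωB97M-V/def2-TZVPD, and a small network taught at this level on similar steps corrected its electronic energies. We take the energies first. Values are gas-phase electronic energy, measured from the first minimum. We find a climb of 2.0 kcal/mol to the saddle point. The path was followed from one initial conformer. The guess for the barrier, 5.0 kcal/mol, ended up 3.0 kcal/mol too high. The step ends 2.0 kcal/mol below its start. The guess for the end minus the start, 3.0 kcal/mol, ended up 5.0 kcal/mol too high. In one direction, forward or back, the barrier lies near the method's error. The electronic energies contain no zero-point energy, while a hydrogen moves in this step.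

Next we put the moving hydrogen on the board. C5-H5 is 1.23 Å before the step and 1.66 Å at the transition state. For C5-H5 at the saddle the forecast came to 1.48 Å, 0.18 Å too short. At the transition state Pd6-H5 is 1.56 Å, after the step 1.53 Å. The guess for Pd6-H5 at the saddle point, 1.60 Å, lay 0.04 Å too long.

We then follow the carbons of the new alkene. Pd6-C5 goes from 2.26 Å before the step to 2.22 Å in the transition structure. At the transition state C3-C5 measures 1.41 Å; it is 1.48 Å before the step and 1.37 Å after the step. Pd6-C3 moves from 2.05 Å through 2.13 Å at the transition state to 2.24 Å. The two remaining neighbours of the metal go up beside them. Pd6-Br1 passes from 2.44 Å through 2.49 Å at the transition state to 2.54 Å. Pd6-C2 moves from 2.05 Å before the step to 2.02 Å in the transition state and to 1.99 Å after the step.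

We finish with the arrangement around Pd6. At the start C3 stands across Pd6 from C2, at the end the former H5 from Br1, and no rearranged form was examined. The bound alkene ends with its two groups on opposite sides of the double bond.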